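Let us put on the board what the forecaster could see, and what not. It had the drawn lactone `O=[C:2]1[O:9][CH2:8][C@@H:6]1Cl`, the two fragments `O=C=O` and `C=CCl`, the list of bonds that change, and the method. It had no energy, no length and no bond order from any calculation.

We read the drawing ourselves. The ring has four members: C2, O9, C8 and C6. C2 bears the carbonyl oxygen outside the ring, C6 bears the chlorine, and C8 is a methylene group. C6-C2 breaks and C8-O9 breaks. What stays joined is O9 to C2 on one side and C6 to C8 on the other, and each of these pairs is drawn with a double bond in the fragments.

Now the reasoning from the structures alone. The forecaster pictured both ring bonds opening in one act. It reasoned that the ring would have to twist at the top of the path, with the new pi bonds only partly made there, so that the opening of the small ring would give little help to the barrier. The forecaster thought the chlorine would draw electron density away from any positive charge growing on the carbon side, and that this should make the climb somewhat harder. The barrier was expected to be that of a thermal four-centre fragmentation of a single molecule. On the geometry, the forecaster judged the ring carbon-oxygen bond to be the more polar and the weaker of the two, so it expected that bond to be the more stretched one at the top. Both bonds should be clearly lengthened there, yet still some way from broken. The forecaster argued that this partial breaking should place the transition state in the middle of the path.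

We turn to the computed structures, and we begin with lengths. At the start of the path the optimised ring has a C6-C2 distance of 1.54 Å at the reactant end of the path and a C8-O9 distance of 1.46 Å. At the saddle point we find a C6-C2 distance of 1.88 Å at the transition state. The forecast of 2.05 Å for C6-C2 was 0.17 Å too long. The other ring bond comes next, and the optimised saddle point shows a C8-O9 distance of 2.03 Å. For this carbon-oxygen distance, the forecast of 2.15 Å for C8-O9 was 0.12 Å too long, which counts as a hit. The saddle point carries a single imaginary frequency of 939i cm-1, and of the stretching of the two breaking bonds in the imaginary mode, C6-C2 makes up 72%.

How high does all this lie? We fix the convention once: unless something else is named, an energy here is an electronic energy at ωB97M-V/def2-TZVP on geometries from B3LYP-D3(BJ)/def2-SVP in the gas phase, and a barrier is counted from the reactant at its lowest located minimum. The climb from the lactone comes out in the calculation as a 44.9 kcal/mol barrier in electronic energy above the reactant at its lowest located minimum at ωB97M-V/def2-TZVP//B3LYP-D3(BJ)/def2-SVP in the gas phase. On that height, the blind forecast of 44.0 kcal/mol for the barrier in electronic energy above the reactant at its lowest located minimum at ωB97M-V/def2-TZVP//B3LYP-D3(BJ)/def2-SVP in the gas phase was 0.9 kcal/mol too low, which counts as a hit. For the whole step we also have a reaction energy of -14.2 kcal/mol in electronic energy between the separate, relaxed molecules of the two sides at ωB97M-V/def2-TZVP//B3LYP-D3(BJ)/def2-SVP in the gas phase.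

The remaining question on the board is how far the bonds have come at the top. A word on terms: by bond order is meant the Wiberg bond order in the IAO basis, by charge the IAO charge, at B3LYP-D3(BJ)/def2-SVP. The two ring bonds that open appear as C6-C2 with a bond order of 0.46 at the transition state and C8-O9 with a bond order of 0.29. The two that stay joined appear as C6-C8 with a bond order of 1.30 and O9-C2 with a bond order of 1.47. Counted as progress, C6-C2 has made 49% of its change in bond order, and C8-O9 has made 68% of its change in bond order. The two breaking bonds have made 59% of their change in bond order on average. As to where the saddle point sits along the way, the blind forecast that the transition state would be central holds: the saddle point is central.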